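I look at the groups on the reacting atoms in `c1csc(/[CH:2]=[CH:9]/[CH:4]=[CH2:6])c1.CCOC(=O)[C:3]#[CH:7]>>CCOC(=O)[C:3]1=[CH:7][C@H:2](c2cccs2)[CH:9]=[CH:4][CH2:6]1`. C2 carries the thienyl ring. C6 is a bare methylene end. C9 and C4 sit between them and carry only hydrogen. On the alkyne, C3 carries the ester group and C7 carries only hydrogen.

Now the bonds. Two bonds must form: C6-C3 and C2-C7. A ring of six atoms closes. As drawn, C4-C9 rises to a double bond. C6-C4 drops to a single bond, and so does C9-C2. C3-C7 goes from triple to double. I commit to that picture.

As drawn, from left to right, this step is a Diels-Alder reaction with an alkyne as the dienophile.

Turning an acyl group about its bond to the alkyne carbon can give more than one saddle point, and only one of them is given here, so its barrier is not shown to be the lowest; in a check of twelve reactions of ester and ketone alkynes (b3lyp-d3bj with def2-svp, three starts each, one group turned) two or three were found, the next about as high as the lowest on ten.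

Before any number, I follow a blind forecaster. The forecaster reasoned that the ester group would lower the empty orbital of the alkyne. It reasoned that the thienyl group would raise the filled orbital of the diene. The forecaster judged that pairing favourable. The forecaster thought the new bond at the ester-bearing carbon C3 would cost a little. It expected C2 to pyramidalize and the thienyl group to twist out of conjugation. It expected the diene to need its s-cis form and the linear alkyne to bend. The forecaster judged that these costs would add to the barrier.

For the whole step the forecaster reasoned that two pi bonds would become two sigma bonds. It expected the ester group to stay conjugated with a ring double bond. It expected some conjugation of the thienyl group to be lost. It reasoned that a new sigma bond in place of the alkyne's second pi bond would add to the energy released. The forecaster concluded that the step should release a lot of energy.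

Now I need a convention: unless something else is named, an energy here is an electronic energy at ωB97M-V/def2-TZVP on geometries from B3LYP-D3(BJ)/def2-SVP in the gas phase and a barrier is counted from the separated molecules. The calculation gives a 17.9 kcal/mol barrier above the separated molecules, in electronic energy at ωB97M-V/def2-TZVP//B3LYP-D3(BJ)/def2-SVP in the gas phase. The blind forecast of 22.0 kcal/mol for the barrier in electronic energy above the separated molecules at ωB97M-V/def2-TZVP//B3LYP-D3(BJ)/def2-SVP in the gas phase turned out 4.1 kcal/mol too high.

Next question: where does the count start? The two partners can also sit together as a complex. Starting there, I get a 19.2 kcal/mol barrier above the complex of the two partners, in electronic energy at ωB97M-V/def2-TZVP//B3LYP-D3(BJ)/def2-SVP in the gas phase. How far apart do the two zeros lie? Counted from the complex of the two partners the barrier in electronic energy at B3LYP-D3(BJ)/def2-SVP in the gas phase is 3.0 kcal/mol higher than counted from the separated molecules. Keep basis-set superposition in mind: with a double-zeta basis, partners that sit close use each other's basis functions, so the complex and the saddle point both come out a few kcal/mol too low relative to the separated molecules.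

I keep the structures fixed now and change only the method.

One set of structures, the saddle point and the minima on both sides as optimised at B3LYP-D3(BJ)/def2-SVP, gives a barrier in electronic energy above the separated molecules in the gas phase of 13.0 kcal/mol at B3LYP-D3(BJ)/def2-SVP, 17.9 kcal/mol at M06-2X/def2-TZVP, 19.6 kcal/mol at ωB97X-D/def2-TZVP and 17.9 kcal/mol at ωB97M-V/def2-TZVP. I take the first shift against the geometry's own method: with B3LYP-D3(BJ)/def2-SVP as the reference, M06-2X/def2-TZVP//B3LYP-D3(BJ)/def2-SVP gives a barrier, counted from the separated molecules, that is 4.9 kcal/mol higher, in electronic energy in the gas phase. The second one reads the same way: with B3LYP-D3(BJ)/def2-SVP as the reference, ωB97X-D/def2-TZVP//B3LYP-D3(BJ)/def2-SVP gives a barrier, counted from the separated molecules, that is 6.6 kcal/mol higher, in electronic energy in the gas phase.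

The continuum models are my last check on the climb. I take them one at a time. At B3LYP-D3(BJ)/def2-SVP, in electronic energy, a conductor-like polarizable continuum model of acetonitrile in place of the gas phase moves the barrier, counted from the separated molecules, by 0.9 kcal/mol: the two values count as about the same. A second model of that solvent comes next: at B3LYP-D3(BJ)/def2-SVP, in electronic energy, the SMD (solvation model based on density) continuum model of acetonitrile in place of the gas phase moves the barrier, counted from the separated molecules, by 0.6 kcal/mol: the two values count as about the same. Then I switch solvent. At B3LYP-D3(BJ)/def2-SVP, in electronic energy, a conductor-like polarizable continuum model of toluene in place of the gas phase moves the barrier, counted from the separated molecules, by 0.5 kcal/mol: the two values count as about the same. The other model closes the check: at B3LYP-D3(BJ)/def2-SVP, in electronic energy, the SMD (solvation model based on density) continuum model of toluene in place of the gas phase moves the barrier, counted from the separated molecules, by 0.6 kcal/mol: the two values count as about the same.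

Where does the step lead? It leads to `CCOC(=O)C1=C[C@H](c2cccs2)C=CC1`. The path ends with a reaction energy of -64.8 kcal/mol between the minima at the two ends of the path, in electronic energy at ωB97M-V/def2-TZVP//B3LYP-D3(BJ)/def2-SVP in the gas phase. The geometry's own method has a reaction energy of -62.9 kcal/mol between the minima at the two ends of the path, in electronic energy at B3LYP-D3(BJ)/def2-SVP in the gas phase. The relaxed molecules give a reaction energy of -66.1 kcal/mol between the separate, relaxed molecules of the two sides, in electronic energy at ωB97M-V/def2-TZVP//B3LYP-D3(BJ)/def2-SVP in the gas phase. The blind forecast of -48.0 kcal/mol for the reaction energy in electronic energy between the separate, relaxed molecules of the two sides at ωB97M-V/def2-TZVP//B3LYP-D3(BJ)/def2-SVP in the gas phase turned out 18.1 kcal/mol too high.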